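The forecaster thought of the oxygen-centred radical on seeing this reaction: `c1c(ccc(F)c1)-c1nc(N)nc2c1sc(n2)NC[CH2:3]OC.C1(=O)[N:2](C(c2c1cccc2)=O)[O:6]>>[CH:3](CNc1nc2c(s1)c(nc(N)n2)-c1ccc(F)cc1)OC.[OH:6][N:2]1C(=O)c2ccccc2C1=O`. It reasoned that O6 would take H3 from C3 and leave a carbon radical next to the methoxy oxygen. This is a hydrogen atom transfer to the phthalimide N-oxyl radical. The forecaster saw the structures, the changing bonds, the method and what was asked, but no number.

How easily should C3-H3 give up its hydrogen? The forecaster reasoned that the lone pair on the ether oxygen would stabilise the developing radical at C3 and weaken this bond. It judged that the neighbouring carbon, linked through NH to the fused ring system, would be slightly electron-withdrawing and mildly disfavour polar character in the transition state.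

What should the oxyl contribute? The forecaster thought the oxyl oxygen electrophilic and expected some charge transfer to help. It reasoned that H3-O6 would be relatively weak because the oxyl radical should be stabilised.

What should the contact between the partners cost? The forecaster assumed that part of this contact would be lost or strained at the transition state and that the barrier would go up a little. From all these points the forecaster inferred a single figure for the barrier.

How far should each bond have changed at the transition state? The forecaster expected a somewhat late transition state. It expected C3-H3 to be stretched and H3-O6 to be fairly short, and it guessed a length for each.

Now the energies. The scale is gas-phase electronic energy, from the complex of the two partners. Behind geometries and energies stands OrbMol v2, a neural network potential. The potential approximates ωB97M-V with def2-TZVPD. A small network taught on like steps at the potential's target DFT level adjusted the electronic energies and left the geometries unchanged. The balance of the step is a reaction energy that comes to 18.2 kcal/mol between the minima at either end, the products staying together as one complex.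

How large is the barrier? For the climb itself the calculation gives a barrier that comes to 29.0 kcal/mol. The blind forecast of 15.0 kcal/mol for the barrier lay 14.0 kcal/mol too low. The start is one located arrangement of the partners, in one conformer, which need not be the lowest.

What happens in the oxyl ring? The optimised structures show N2-O6 at 1.25 Å at the reactant end of the path, N2-O6 at 1.33 Å in the transition structure and N2-O6 at 1.36 Å at the path's product end.

How far is the carbon-hydrogen bond stretched? Here the computation returns C3-H3 at 1.10 Å at the reactant end of the path and C3-H3 at 1.30 Å in the transition structure. The forecast of 1.31 Å for C3-H3 was 0.01 Å too long.

And the oxygen-hydrogen bond? The computed structures have H3-O6 of length 0.98 Å in the path's last minimum and H3-O6 at 1.25 Å at the saddle point. The forecast of 1.19 Å for H3-O6 proved 0.06 Å too short. Zero-point energy is missing from the electronic energies, while a hydrogen moves in this step.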